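Look at the reaction as drawn, `COC(=O)O[CH:8]=[CH2:4].Fc1cc(F)cc([C:6](=[O:10])[O:7][OH:1])c1>>COC(=O)O[C@H:8]1[CH2:4][O:1]1.Fc1cc(F)cc([C:6]([OH:10])=[O:7])c1`, and start with what sits on the reacting atoms. C8 and C4 are the two ends of a carbon-carbon double bond in methyl vinyl carbonate: C8 carries one hydrogen and the oxygen of the methyl carbonate group, and C4 is a methylene end. What is the partner? It is a peracid. O1 carries H1 and is joined to O7, and O7 is joined to C6, which has a double bond to O10 and stands on a benzene ring with two fluorine atoms, each meta to that attachment.

As drawn, from left to right, this step is an epoxidation of an alkene by a peracid (the Prilezhaev reaction).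

What do you find on the right? One molecule is an epoxide with the methyl carbonate group on C8, and the other is a difluorobenzoic acid. Count the ring of that epoxide: it has three members. Which bonds are new? C4-O1 forms and C8-O1 forms, and these close the ring on O1, while C4-C8 drops to a single bond. What is gone? O1-O7 breaks, and O1-H1 breaks. H1 passes from O1 to O10, where H1-O10 is a new bond. In the acid, C6-O10 drops to a single bond and O7-C6 rises to a double bond. And C8 itself? You see it drawn as a stereocentre, with four different neighbours: its hydrogen, the carbonate oxygen, C4 and O1.

By reaction energy is meant the difference between the separate, relaxed molecules of the two sides; all energies are electronic energies in the gas phase; the two levels differ in how the energy is computed, not in the structures: the geometries are those of B3LYP-D3(BJ)/def2-SVP. The reaction energy of this step is -54.8 kcal/mol at M06-2X/def2-TZVP, -51.8 kcal/mol at ωB97M-V/def2-TZVP; the shift is +3.0 kcal/mol. In this class, with 503 steps counted, the median shift is +3.1 kcal/mol, with eight of ten between +2.5 kcal/mol and +3.8 kcal/mol; this step is among those counted and lies inside that span. For a further step in this class, the class's rule gives that step's reaction energy at ωB97M-V/def2-TZVP as the one at M06-2X/def2-TZVP plus 3.1 kcal/mol, give or take 0.7 kcal/mol (how far that span reaches from its median); such a margin covers the move from one level to the other and says nothing of the error left at the second. On this step: -54.8 kcal/mol plus 3.1 kcal/mol gives -51.7 kcal/mol, where ωB97M-V/def2-TZVP gives -51.8 kcal/mol; the two values lie 0.1 kcal/mol apart, inside the margin.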